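Start with what sits where in `CO[C:8]1=[CH:2][C:1](=O)[C@@H:4]1Oc1ccccc1>>CO/[C:8]([CH:2]=[C:1]=O)=[CH:4]\Oc1ccccc1`: a methoxy group on C8, a phenoxy group and one hydrogen on C4, a carbonyl oxygen on C1, one hydrogen on C2. As drawn, from left to right, this step is an electrocyclic ring opening of a cyclobutenone to a vinylketene. The reactant is a four-membered carbocycle holding one ketone and one ring double bond. Going round it by labels: C1 is the carbonyl carbon, bonded to C2 and C4; C2 is an alkene carbon with its hydrogen, double-bonded to C8; C8 is the other alkene carbon, with the methoxy oxygen attached, and its single bond to C4 closes the ring; C4 is the one saturated ring carbon and a stereocentre as drawn, with the phenoxy oxygen on it. The two ether oxygens therefore hang on neighbouring ring atoms, C8 and C4, and C4 is also the neighbour of the carbonyl carbon. The changes all lie on the ring bonds. C1-C4 breaks. C1-C2 rises to a double bond, C8-C4 rises to a double bond, and C2-C8 drops to a single bond. Every bond to an oxygen stays as drawn. The product is an open chain, and what is new in it is the ketene unit, with C1 doubly bonded to both C2 and its oxygen, and the alkene C8-C4, whose carbon C4 bears the phenoxy group and a hydrogen and is no longer a stereocentre. As drawn, the methoxy and phenoxy groups stand on the same side of that double bond. Both barriers are electronic energies in the gas phase, counted from the reactant at its lowest located minimum, on geometries from B3LYP-D3(BJ)/def2-SVP. At B3LYP/def2-SVP this step's barrier is 22.4 kcal/mol, at B3LYP-D3(BJ)/def2-SVP 21.6 kcal/mol: a move by -0.8 kcal/mol. In its class, 578 steps computed alike, the same change comes to -0.5 kcal/mol in the median and to between -1.3 kcal/mol and +0.1 kcal/mol in eight of ten: this step lies inside that span. Between B3LYP/def2-SVP and B3LYP-D3(BJ)/def2-SVP the class's median move is small, -0.5 kcal/mol: on a next step of this class computed alike it is the allowance that counts: 0.8 kcal/mol around the barrier at B3LYP/def2-SVP with the median added, as in eight of ten or more of these steps. This step's own sum, 21.9 kcal/mol, misses its barrier at B3LYP-D3(BJ)/def2-SVP by 0.3 kcal/mol: within the allowance.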